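The first partner, `COC(=O)[N-:8]/[N+:1](C)=[N:3]/C`, is a chain of three nitrogen atoms, N3, N1 and N8. N3 carries a methyl group and is drawn with a double bond to N1. N1 carries the second methyl group and the formal positive charge. N8, at the other end of the chain, carries the formal negative charge and a methoxycarbonyl group, bonded through its carbonyl carbon. The second partner, `CCO[C:5]#[CH:9]`, is an alkyne with two different ends: C5 bears the ethoxy group through its oxygen, and C9 bears a hydrogen atom. The product as drawn is `CCO[C:5]1=[CH:9][N:3](C)[N:1](C)[N:8]1C(=O)OC`.

Setting the two sides against each other shows what has to happen. The product holds every atom of both partners, and its ring has five members: three nitrogens in a row and two carbons. The two ends of the nitrogen chain each take one carbon of the alkyne. Two bonds form in the same step: N3-C9, which joins the methyl-bearing end to the hydrogen-bearing carbon, and N8-C5, which joins the end with the methoxycarbonyl group to the carbon with the ethoxy group. N3-N1 drops to a single bond, and C9-C5 drops from a triple to a double bond. Each substituent stays on its atom, so N1 keeps its methyl group and now has three single bonds. Every nitrogen of the product is neutral as drawn, and the formal charges of the chain are gone. At the saddle point of this step, N3, N1, N8, C5 and C9 form a ring of five atoms. How high is the barrier to that saddle point?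

Energies are electronic, at B3LYP-D3(BJ)/def2-SVP; the barrier is counted from the complex of the two partners; each number in a solvent rests on single points at the gas-phase geometries and is set against the gas phase; 0.5 kcal/mol or less counts as about the same. The calculation assigns this step a barrier of 16.8 kcal/mol in the gas phase. In the conductor-like model acetonitrile raises the barrier by 0.9 kcal/mol and toluene raises it by 0.6 kcal/mol. In SMD acetonitrile raises the barrier by 0.6 kcal/mol and toluene lowers it by 0.1 kcal/mol: the second counts as about the same as in the gas phase. The two continuum models part most for toluene: SMD gives a barrier 0.7 kcal/mol lower than the conductor-like model. Charges are IAO charges. The labelled atoms are the three chain nitrogens N3, N1 and N8 and the two alkyne carbons C5 and C9; at them N3-C9 and N8-C5 form, N3-N1 drops to a single bond, C9-C5 drops to a double bond, and N1-N8 is drawn single on both sides. Signs aside, the labelled atoms bear 0.23 e less charge at the transition state than at the reactant end of the path. In every 100 steps computed alike whose labelled atoms bear over 0.10 e less charge, signs aside, at the transition state, acetonitrile in the conductor-like model lowers the barrier in 31, raises it in 34 and leaves it about the same in 35: this step belongs to the 34 with the higher barrier; in SMD acetonitrile raises this step's barrier.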